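How high is the barrier that takes this ring out of its chair? We put the drawing on the board: `F[C:6]([C@H:3]1[CH2:5][C@H:7]([C:8](=O)Nc2sc3cc(C(F)(F)F)ccc3n2)[CH2:2][CH2:4][CH2:1]1)(F)F`. We read the moving part as the ring C7-C2-C4-C1-C3-C5, closed by the bond C5-C7. No bond forms or breaks: this is a cyclohexane ring leaving its chair. C7 carries the amide carbon C8, whose nitrogen leads out to a benzothiazole with its own trifluoromethyl group, and C3 carries the trifluoromethyl carbon C6, with C5 standing between C7 and C3. Both geometries and energies were taken from OrbMol v2, which is a neural network potential. Before we look at any energy, we set down the forecast made from this drawing and the motion alone.

The forecaster saw that the substituents on C7 and C3, on opposite faces with C5 between them, forced an axial and an equatorial seat in any chair. It gave the trifluoromethyl group the equatorial seat and left the amide carbon axial against the axial hydrogens across the ring, a strain it judged mild, as a flat amide carbon could turn its face away. Starting from the bare ring, it reasoned that leaving the chair let C7 swing its substituent to a flank position and that a twist form could place both groups pseudo-equatorially, which took a little off the end energy. The barrier gained less, it thought, as the transition region kept eclipsing along part of the ring and a substituted carbon in the flattened section added torsional cost. Partial relief of the axial strain still trimmed the bare-ring value slightly. It treated the benzothiazole and its remote trifluoromethyl group as spectators, with the amide staying planar.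

Now we turn to the calculation. C8 on C7 is axial and C6 on C3 is equatorial in the starting chair. The potential stands in for ωB97M-V/def2-TZVPD. The path starts from this chair, which need not be the lower one. A chair lies at the start and a boat-like form at the end. We follow the ring along this path, and at the transition state the ring's puckering amplitude comes to 0.57 Å; it is 0.57 Å in the chair and 0.76 Å in the boat-like form. Numbers mean gas-phase electronic energy, measured from the first minimum. The ring climbs over a barrier of 9.4 kcal/mol. The barrier comes from one initial conformer. The forecast of 10.2 kcal/mol for the barrier lay 0.8 kcal/mol too high. Counted from the start, the final form is 4.4 kcal/mol higher. On end minus start the forecaster said 4.8 kcal/mol, which is 0.4 kcal/mol too high. The boat-like form then faces a barrier of 5.0 kcal/mol for the way back. Other ways out of this chair, and the other chair, were not computed.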